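Look at what you are given, class: `c1csc(/[CH:3]=[CH:4]/[CH:2]=[CH2:1])c1.FC[CH:8]=[O:6]>>FC[C@H:8]1[C@@H:3](c2cccs2)[CH:4]=[CH:2][CH2:1][O:6]1`. What sits on the reacting atoms? On the diene, C3 carries the thiophene ring, C1 is a plain methylene end, and C2 and C4 between them carry only hydrogen. On the aldehyde, C8 carries the fluoromethyl group and is doubly bonded to O6.

Which bonds must change? C3-C8 forms and C1-O6 forms, so a six-membered ring closes, with oxygen in it. In the product, C2-C1 drops to a single bond, C3-C4 drops to a single bond, C4-C2 rises to a double bond and C8-O6 drops to a single bond. As drawn, from left to right, this step is a hetero-Diels-Alder reaction of a diene with a heterodienophile.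

Where do the structures come from? The saddle point and the minima on both sides were optimised at B3LYP-D3(BJ)/def2-SVP, and every other level you meet today is a single point on those structures. At the saddle point the reacting atoms form a ring of six atoms, and the transition state is endo. So two questions are open for you. How high is the barrier at each level? And how far does each level stand from the geometry's own?

What follows is electronic energy at B3LYP-D3(BJ)/def2-SVP in the gas phase, with each barrier counted from the separated molecules, wherever nothing else is named. Now the barrier itself: in the calculation, one set of structures, the saddle point and the minima on both sides as optimised at B3LYP-D3(BJ)/def2-SVP, gives a barrier in electronic energy above the separated molecules in the gas phase of 19.6 kcal/mol at B3LYP-D3(BJ)/def2-SVP, 20.2 kcal/mol at M06-2X/6-31G(d), 24.6 kcal/mol at M06-2X/def2-TZVP, 17.4 kcal/mol at PBE0-D3(BJ)/def2-SVP, 21.3 kcal/mol at PBE0-D3(BJ)/def2-TZVP and 22.7 kcal/mol at ωB97X-D/def2-SVP.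

What about the far end of the step? The calculation closes it with a -24.8 kcal/mol reaction energy at B3LYP-D3(BJ)/def2-SVP in the gas phase, in electronic energy, between the separate, relaxed molecules of the two sides. Beside that stands a -32.7 kcal/mol reaction energy at M06-2X/6-31G(d)//B3LYP-D3(BJ)/def2-SVP in the gas phase, in electronic energy, between the separate, relaxed molecules of the two sides, and then comes a -26.3 kcal/mol reaction energy at M06-2X/def2-TZVP//B3LYP-D3(BJ)/def2-SVP in the gas phase, in electronic energy, between the separate, relaxed molecules of the two sides. The next functional brings a -33.3 kcal/mol reaction energy at PBE0-D3(BJ)/def2-SVP//B3LYP-D3(BJ)/def2-SVP in the gas phase, in electronic energy, between the separate, relaxed molecules of the two sides, and then a -26.5 kcal/mol reaction energy at PBE0-D3(BJ)/def2-TZVP//B3LYP-D3(BJ)/def2-SVP in the gas phase, in electronic energy, between the separate, relaxed molecules of the two sides. The list closes with a -31.4 kcal/mol reaction energy at ωB97X-D/def2-SVP//B3LYP-D3(BJ)/def2-SVP in the gas phase, in electronic energy, between the separate, relaxed molecules of the two sides.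

Back to the barrier, then, and to the second question. Take the levels in the same order, one functional after another. To begin, with B3LYP-D3(BJ)/def2-SVP as the reference, M06-2X/6-31G(d)//B3LYP-D3(BJ)/def2-SVP moves the barrier, counted from the separated molecules, by no more than 0.6 kcal/mol, in electronic energy in the gas phase: the two values count as about the same. Keeping that functional and taking the next basis set, with B3LYP-D3(BJ)/def2-SVP as the reference, M06-2X/def2-TZVP//B3LYP-D3(BJ)/def2-SVP gives a barrier, counted from the separated molecules, that is 5.0 kcal/mol higher, in electronic energy in the gas phase. Turn to the next functional, and with B3LYP-D3(BJ)/def2-SVP as the reference, PBE0-D3(BJ)/def2-SVP//B3LYP-D3(BJ)/def2-SVP gives a barrier, counted from the separated molecules, that is 2.2 kcal/mol lower, in electronic energy in the gas phase. Keeping that one and taking the next basis set, with B3LYP-D3(BJ)/def2-SVP as the reference, PBE0-D3(BJ)/def2-TZVP//B3LYP-D3(BJ)/def2-SVP gives a barrier, counted from the separated molecules, that is 1.7 kcal/mol higher, in electronic energy in the gas phase. Finally, with B3LYP-D3(BJ)/def2-SVP as the reference, ωB97X-D/def2-SVP//B3LYP-D3(BJ)/def2-SVP gives a barrier, counted from the separated molecules, that is 3.1 kcal/mol higher, in electronic energy in the gas phase.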